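The forecaster thought first of the drawing itself and of what it would take to get from the left side to the right. The step as drawn is `COC(=O)[C:6]#[N+:8][N-:5]C.FC(F)C[C:2]#[CH:3]>>COC(=O)[c:6]1[n:8][n:5](C)[c:2](CC(F)F)[cH:3]1`. As drawn, from left to right, this step is a 1,3-dipolar cycloaddition of a nitrile imine to an alkyne. Partner A is `C[N-:5][N+:8]#[C:6]C(=O)OC`, which bears N5, C6 and N8, and partner B is `[CH:3]#[C:2]CC(F)F`, which bears C2 and C3.

Read from the drawing, partner A is an unbranched chain of three heavy atoms, C6, N8 and N5, with a formal positive charge on N8 and a formal negative charge on N5. C6 is triple-bonded to N8 and carries the ester group, and N5 carries a methyl group. Partner B has a triple bond between C2 and C3. C3 carries the terminal hydrogen, and C2 carries a methylene group joined to a carbon with two fluorine atoms. On the right of the arrow the atoms C6, N8, N5, C2 and C3 make up one five-membered ring, with its two nitrogen atoms adjacent. Two bonds form to close it, C6-C3 and N5-C2. The ester group stays on C6, the methyl group stays on N5, and the fluorinated chain stays on C2.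

The forecaster expected both new bonds to form in one transition state, and it expected them to form unevenly. The forecaster reasoned that the conjugated ester group would make C6 electrophilic. It reasoned that the alkyl chain on C2 would push electron density toward C3, which should make that terminal carbon the nucleophilic end of the triple bond. The forecaster expected C6-C3 to be the shorter of the two forming bonds, and it expected N5-C2 to remain considerably longer. The forecaster judged the dipole to be a reactive species of high energy. It expected the closing of the ring to make the step strongly exothermic. It reasoned that a very exothermic concerted step would have its transition state early on the path. It expected both forming bonds to be still long at that point. The forecaster thought that the ester group on one partner and the alkyl group on the other would polarise the pair in complementary ways, which should lower the barrier further. It assumed that the fluorine atoms were too remote to matter much. The forecaster concluded with a figure for the barrier and a length for each forming bond, and it expected an early transition state.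

The optimised saddle point has C6-C3 measuring 2.28 Å at the transition state. The forecast of 2.20 Å for C6-C3 came out 0.08 Å too short, which counts as a hit. At the nitrogen end the structure has N5-C2 measuring 2.54 Å. The forecast of 2.55 Å for N5-C2 came out 0.01 Å too long, which counts as a hit. The closed ring supplies the yardstick for both, with C6-C3 measuring 1.42 Å at the product end of the path and N5-C2 measuring 1.37 Å.

Lengths alone leave open how the electrons are shared at this point, and for that question the charges are IAO charges and the bond orders are of Wiberg's kind, in the IAO basis, at B3LYP-D3(BJ)/def2-SVP. The bond order of N5-C2 at the transition state, 0.14, is smaller than that of C6-C3, 0.22. What of the three bonds that the partners bring with them? The same point has a bond order of 1.54 for N8-N5 at the transition state, a bond order of 1.98 for C6-N8 and a bond order of 2.66 for C3-C2. How far along the way to the product does this place the saddle point? C6-C3 has covered 17% of the way to its product bond order, and N5-C2 has covered 11% of the way to its product bond order. The two forming bonds have made 14% of their change in bond order on average. The blind forecast that the transition state would be early holds: the saddle point is early. Along the path the bonds change in one stage, and along the path C6-C3 changes before N5-C2.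

Turning to the energy of the step, what follows is electronic energy at ωB97M-V/def2-TZVP on geometries from B3LYP-D3(BJ)/def2-SVP in the gas phase, with each barrier counted from the separated molecules, wherever nothing else is named. Over the step from one side of the arrow to the other there is a reaction energy of -117.0 kcal/mol at ωB97M-V/def2-TZVP//B3LYP-D3(BJ)/def2-SVP in the gas phase, in electronic energy, between the separate, relaxed molecules of the two sides. The frontier orbitals come next. Partner A has the HOMO of partner A at -6.5 eV at B3LYP-D3(BJ)/def2-SVP and the LUMO of partner A at -1.2 eV at B3LYP-D3(BJ)/def2-SVP. Partner B has the HOMO of partner B at -7.8 eV at B3LYP-D3(BJ)/def2-SVP and the LUMO of partner B at 0.7 eV at B3LYP-D3(BJ)/def2-SVP. The gap from the HOMO of partner B to the LUMO of partner A at B3LYP-D3(BJ)/def2-SVP, 6.5 eV, is smaller than the gap from the HOMO of partner A to the LUMO of partner B at B3LYP-D3(BJ)/def2-SVP, 7.2 eV. The cost of reshaping the two molecules is the next item. The electronic distortion energy of partner B at B3LYP-D3(BJ)/def2-SVP in the gas phase, 3.5 kcal/mol, is smaller than that of partner A, 10.6 kcal/mol. Against that cost the calculation sets an electronic interaction energy of -11.5 kcal/mol between the two distorted partners at the transition state at B3LYP-D3(BJ)/def2-SVP in the gas phase.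

Two figures remain for the climb itself. One is a barrier of 2.7 kcal/mol at B3LYP-D3(BJ)/def2-SVP in the gas phase, in electronic energy, above the separated molecules. The other is a barrier of 7.7 kcal/mol at ωB97M-V/def2-TZVP//B3LYP-D3(BJ)/def2-SVP in the gas phase, in electronic energy, above the separated molecules. The blind forecast of 11.0 kcal/mol for the barrier in electronic energy above the separated molecules at ωB97M-V/def2-TZVP//B3LYP-D3(BJ)/def2-SVP in the gas phase came out 3.3 kcal/mol too high.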